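I begin with what is drawn: `Cc1cccc[n:4]1.C1CC[CH:5]([Br:2])C1>>Cc1cccc[n+:4]1[CH:5]1CCCC1.[Br-:2]`. The forecaster pictured N4 attacking C5 from the side opposite Br2. As drawn, from left to right, this step is a Menshutkin-type alkylation of an azine at nitrogen by an alkyl halide. Partner A is `Cc1cccc[n:4]1`, which bears N4, and partner B is `[Br:2][CH:5]1CCCC1`, which bears Br2 and C5.

I read the structures before anything else. Partner A is a six-membered ring with a methyl group on the carbon beside the ring nitrogen. Partner B is a five-membered ring of carbons that carries one bromine. N4-C5 forms. C5-Br2 breaks.

Now the forecaster's reasoning, step by step. The forecaster reasoned that the step would separate charge. It reasoned that a polar medium would stabilise the ionic product. The forecaster thought that C5 would be a secondary carbon with a difficult approach. It expected the two ring methylenes beside C5 to stand in the way of the attack. It reasoned, mistakenly, that the ring would resist the flattening of C5, a change that in a five-membered ring actually relieves eclipsing strain. It expected the methyl group beside N4 to get in the way of the incoming ring. It judged that this cost would outweigh a slight gain for N4 from the same methyl group. The forecaster concluded that these effects would lift the barrier above that of a simple primary alkyl bromide.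

The geometry comes next. The forecaster reasoned that a neutral nucleophile building charge separation would give a fairly synchronous transition state. It expected C5-Br2 to be stretched beyond its normal length. It expected N4-C5 to be still long. The forecaster concluded that the transition state would be central.

That is the forecast, and I commit to checking it item by item. I need a frame for the energies. Barriers are counted from the complex of the two partners; unless something else is named they are given in electronic energy, in a conductor-like polarizable continuum model of acetonitrile, at B3LYP-D3(BJ)/def2-TZVP//B3LYP-D3(BJ)/ma-def2-SVP (with p functions on hydrogen); the geometries were optimised in that medium too.

How high is the climb? The calculation gives a 16.4 kcal/mol barrier in electronic energy above the complex of the two partners at B3LYP-D3(BJ)/def2-TZVP//B3LYP-D3(BJ)/ma-def2-SVP (with p functions on hydrogen) in a conductor-like polarizable continuum model of acetonitrile. The blind forecast of 27.0 kcal/mol for the barrier in electronic energy above the complex of the two partners at B3LYP-D3(BJ)/def2-TZVP//B3LYP-D3(BJ)/ma-def2-SVP (with p functions on hydrogen) in a conductor-like polarizable continuum model of acetonitrile came out 10.6 kcal/mol too high. For the whole step I have a -17.8 kcal/mol reaction energy in electronic energy between the minima at the two ends of the path at B3LYP-D3(BJ)/def2-TZVP//B3LYP-D3(BJ)/ma-def2-SVP (with p functions on hydrogen) in a conductor-like polarizable continuum model of acetonitrile.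

Now the saddle point itself. The optimised structure has a single imaginary frequency of 282i cm-1. N4-C5 makes up 52% of the stretching of the two forming and breaking bonds in the imaginary mode, and C5-Br2 makes up 48% of the stretching of the two forming and breaking bonds in the imaginary mode. The path runs in one stage.

I take the breaking bond. The optimised structures have C5-Br2 at 2.03 Å at the reactant end of the path and C5-Br2 at 2.70 Å at the transition state. The forecast of 2.50 Å for C5-Br2 came out 0.20 Å too short.

Then the forming bond. The same saddle point has N4-C5 at 2.47 Å. For this bond, the forecast of 2.10 Å for N4-C5 came out 0.37 Å too short. The other end of the path has N4-C5 at 1.50 Å at the product end of the path.

Lengths are settled, so I go on to electrons. Bond orders are Wiberg bond orders in the IAO basis and charges are IAO charges, at B3LYP-D3(BJ)/ma-def2-SVP (with p functions on hydrogen).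

Where does the charge go? The nitrogen comes with N4 with a charge of -0.34 e at the reactant end of the path and N4 with a charge of -0.26 e at the transition state. The carbon comes with C5 with a charge of -0.08 e at the reactant end of the path and C5 with a charge of 0.13 e at the transition state. The bromine comes with Br2 with a charge of -0.20 e at the reactant end of the path and Br2 with a charge of -0.72 e at the transition state. Counted by molecule, partner A has given up 0.16 e of charge at the transition state, and partner B has taken up 0.16 e of charge at the transition state.

One question remains: how far has each bond come? The calculation has a bond order of 0.19 for N4-C5 at the transition state and a bond order of 0.36 for C5-Br2. N4-C5 has covered 21% of the way to its product bond order, and C5-Br2 has covered 61% of the way to its product bond order. By this measure breaking runs ahead of forming, so the transition state is less synchronous than forecast. The two forming and breaking bonds have made 41% of their change in bond order on average. As for the position of the transition state, the blind forecast that the transition state would be central holds: the transition state is central.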